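`COC(=O)c1ccc([C:1]2=[CH:9][O:6][C:4]2(C)C)cc1>>COC(=O)c1ccc([C:1]([CH:9]=[O:6])=[C:4](C)C)cc1`

`CO[C:1]1=[CH:9][O:6][C:4]1(C)C>>CO[C:1]([CH:9]=[O:6])=[C:4](C)C`

As drawn, from left to right, either reaction is a four-electron ring opening of a 2H-oxete.

One position separates the two reactions, the group on C1: a 4-(methoxycarbonyl)phenyl group in the 4-(methoxycarbonyl)phenyl member, a methoxy group in the methoxy member. Each reactant contains a four-membered ring of three carbons and one oxygen. Going round it, C1 is double-bonded to C9, C9 carries one hydrogen and is joined to O6, O6 is joined to C4, and C4, which bears two methyl groups, is joined to C1. The labels of the reacting atoms and the bond changes as drawn are the same for both members. O6-C4 breaks, and no bond forms between unconnected atoms. The other ring bonds change their drawn order: O6-C9 rises to a double bond, C1-C4 rises to a double bond, and C9-C1 drops to a single bond. The changed group stands directly on C1, an atom that keeps its three neighbours throughout, and C1 is next to C4, one end of the breaking bond. In the methoxy member an oxygen atom of the group is attached to C1. In the 4-(methoxycarbonyl)phenyl member a carbon of a benzene ring is attached to C1, and the ester group stands at the para position of that benzene ring. Each product is an unsaturated aldehyde: C9 is the aldehyde carbon with O6 as its oxygen, and C1 carries that aldehyde carbon, the varied group and the double bond to C4, which keeps its two methyl groups.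

The zero of both barriers is the reactant at its lowest located minimum; the numbers compared are barriers at B3LYP-D3(BJ)/def2-SVP in the gas phase; gaps of 1.0 kcal/mol or less are left uncalled; the geometries come from B3LYP-D3(BJ)/def2-SVP for both kinds of energy, the harmonic frequencies from the same level; 298.15 K and 1 atm, ideal gas, are the conditions of the free energies. For the 4-(methoxycarbonyl)phenyl member the barrier in electronic energy is 24.0 kcal/mol, for the methoxy member it is 27.3 kcal/mol; between the two lies a gap of 3.3 kcal/mol, the 4-(methoxycarbonyl)phenyl member being the lower. In free energy the calculation gives 22.2 kcal/mol for the 4-(methoxycarbonyl)phenyl member and 25.0 kcal/mol for the methoxy member, a gap of 2.8 kcal/mol with the 4-(methoxycarbonyl)phenyl member as the lower. The barriers move by -1.8 kcal/mol for the 4-(methoxycarbonyl)phenyl member and by -2.3 kcal/mol for the methoxy member between electronic energy and free energy; with its sign, as the methoxy member's barrier less the 4-(methoxycarbonyl)phenyl member's, the gap reads +3.3 kcal/mol and then +2.8 kcal/mol: a move of 0.5 kcal/mol. Taking the counted pairs of the class together, 368 pairs of 264 reactions, barriers move by 1.9 kcal/mol in the median, gaps by 0.4 kcal/mol, each taken without its sign; in eight of ten pairs the gap moves by 1.0 kcal/mol at most; counted over the 296 pairs whose gap is called in electronic energy: the same order in free energy in 282, the other order in none, too close to call in 14; this pair is among those counted. Where a further pair of the class comes in, the gap in free energy is estimated as the gap in electronic energy, plus or minus 1.0 kcal/mol in eight cases of ten; the barriers themselves move at least twice as far: 1.9 kcal/mol in the median against 0.4 kcal/mol; these numbers are on the change of the kind of energy alone, not on how true the harmonic treatment is. For this pair the gap's move is 0.5 kcal/mol: within the 1.0 kcal/mol that covers eight cases of ten; the order of the two holds, with the 4-(methoxycarbonyl)phenyl member the lower in electronic energy as in free energy.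

How often such an estimate holds was counted on some computed cases of the class; for further cases it may hold less often.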